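The case under discussion is drawn as `[BH3-:5][NH3+:1].Fc1cc(F)cc([CH:8]=[O:6])c1>>[BH2:5][NH2:1].Fc1cc(F)cc([CH2:8][OH:6])c1`. On the left, B5 and N1 are joined by a single bond, and each of these two atoms carries three hydrogens, with a formal minus charge on boron B5 and a formal plus charge on nitrogen N1. Among those hydrogens, H5 names the one that leaves B5 and H1 the one that leaves N1. The second reactant, `[O:6]=[CH:8]c1cc(F)cc(F)c1`, is an aldehyde: C8 is double-bonded to O6 and carries one hydrogen and a benzene ring. That six-membered carbon ring bears two fluorine atoms, each meta to the formyl group, and hydrogen occupies both ring positions next to the carbon that holds the formyl group. The six named atoms are spread over both reactants: four in the adduct, two in the aldehyde.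

What changes across the arrow? On the right, the former H5 stands on C8 and the former H1 stands on O6. C8 now carries two hydrogens and O6 a single hydrogen, so the aldehyde has become the benzyl alcohol `OCc1cc(F)cc(F)c1`. B5 and N1 keep two hydrogens each and bear no formal charges in the aminoborane `[BH2:5][NH2:1]`. The boron-nitrogen partner thus gives up both named hydrogens and the aldehyde takes them: H5 from boron goes to the carbon end of the carbonyl group, H1 from nitrogen to the oxygen end. The drawing fixes which atoms exchange partners; the height of the barrier comes from the calculation.

Energies are electronic, at B3LYP-D3(BJ)/def2-SVP; the barrier is counted from the complex of the two partners; each number in a solvent rests on single points at the gas-phase geometries and is set against the gas phase; 0.5 kcal/mol or less counts as about the same. For the passage through this one saddle point, the calculation finds a barrier of 12.4 kcal/mol in the gas phase. Acetonitrile raises the barrier by 2.7 kcal/mol in the conductor-like model and raises it by 3.9 kcal/mol in SMD. Toluene raises the barrier by 1.5 kcal/mol in the conductor-like model and raises it by 1.9 kcal/mol in SMD. In the conductor-like model the barrier comes out 1.2 kcal/mol higher in acetonitrile than in toluene. Charges are IAO charges. The named atoms are N1 and H1 on the nitrogen end of the adduct, B5 and H5 on its boron end, and C8 and O6 of the carbonyl group; at them H5-C8 and H1-O6 form, B5-H5 and H1-N1 break, and C8-O6 drops to a single bond. Signs aside, the named atoms bear about as much charge at the transition state as at the reactant end of the path. In every 100 steps computed alike whose named atoms bear about as much charge, signs aside, at the transition state, acetonitrile in the conductor-like model lowers the barrier in 48, raises it in 17 and leaves it about the same in 35: this step belongs to the 17 with the higher barrier; in SMD acetonitrile raises this step's barrier.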